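Start with the groups that sit on and next to the reacting atoms in this step: `O=[C:1]1[CH:7]=[CH:3][C@@:4]1(F)c1ccco1>>O=[C:1]=[CH:7]/[CH:3]=[C:4](\F)c1ccco1`. The step drawn here, read from left to right, is an electrocyclic ring opening of a cyclobutenone to a vinylketene. What is the molecule on the left? It is a ring of four carbon atoms, C1, C7, C3 and C4 in that order, with a double bond between C7 and C3, each of which carries one hydrogen. C1 carries the carbonyl oxygen. C4 carries a fluorine and a furan ring, joined through the furan carbon next to its oxygen, and it is a stereocentre as drawn. C1 and C4 are directly bonded in the ring, so the carbonyl carbon and the carbon with the fluorine stand next to each other. And the molecule on the right? It is an open chain of those four carbons, drawn with C1 at one end and C4 at the other. Which bond is gone? C1-C4 breaks. Which bonds are new? No new pair of atoms is joined; the change lies in the bonds that remain. C1-C7 rises to a double bond, C3-C4 rises to a double bond, and C7-C3 drops to a single bond. What becomes of the stereocentre at C4? It is gone: C4 is now an alkene carbon, and the product is drawn with the fluorine on the same side of C3-C4 as C7. In this class one molecule becomes another; the geometries, the harmonic frequencies and the energies all come from one level, B3LYP-D3(BJ)/def2-SVP in the gas phase; a reaction energy here is the product side's energy less the reactant side's, taken between the minima at the two ends of the path; free energies are for ideal gases at 298.15 K, each species at 1 atm. This step has an electronic reaction energy of -14.9 kcal/mol; in free energy it stands at -16.0 kcal/mol: a correction of -1.1 kcal/mol. The number of molecules stays the same, so translation and nearly all rotation carry over: the entropy term alone comes to -1.0 kcal/mol; zero-point energy and thermal enthalpy make up the other -0.1 kcal/mol of the correction. Whatever the class, over 550 computed steps in which one molecule becomes another, the largest with 23 non-hydrogen atoms, the median of the corrections is +0.7 kcal/mol and four in five fall between -1.8 kcal/mol and +3.6 kcal/mol; so a step of no known class is estimated by its electronic reaction energy plus 0.7 kcal/mol, with 2.9 kcal/mol as the margin. -1.6 kcal/mol is the median correction of 127 counted steps of this one class; four in five of them lie from -2.4 kcal/mol to -0.8 kcal/mol; this step's own correction lies inside that range. For a further step of the class: take 1.6 kcal/mol off its electronic reaction energy to obtain the one in free energy; margin 0.8 kcal/mol (how far that range reaches from its median); neither margin says how accurate a reaction energy is at this level: each measures the spread of the correction. On this step, by the count of molecules alone, -14.9 kcal/mol plus 0.7 kcal/mol gives -14.2 kcal/mol, 1.8 kcal/mol from the computed -16.0 kcal/mol: inside the count's margin of 2.9 kcal/mol. By the class's rule the estimate is -14.9 kcal/mol less 1.6 kcal/mol, or -16.5 kcal/mol: a gap of 0.5 kcal/mol to the computed -16.0 kcal/mol, inside that rule's margin of 0.8 kcal/mol; the nearer estimate is the class's.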